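What did the forecaster have? It had the structures, the bonds that change, the level and the medium. It had no number from the calculation. I start where it started, with the drawing. The step is `Cn1cc[n:7]c1.C[CH:1](C)[Br:5]>>Cn1cc[n+:7]([CH:1](C)C)c1.[Br-:5]`. The step drawn here, read from left to right, is a Menshutkin-type alkylation of an azine or azole at nitrogen by an alkyl halide. Partner A is `Cn1cc[n:7]c1`, which bears N7, and partner B is `C[CH:1](C)[Br:5]`, which bears C1 and Br5.

I read the drawing before anything else. Partner A has a five-membered ring with two nitrogens and a methyl group on one of them. N7 is the other nitrogen and carries no methyl group. In partner B, C1 carries a hydrogen, two methyl groups and Br5. N7-C1 forms. C1-Br5 breaks. On the right of the arrow, the ring carries a positive charge at N7, and Br5 stands alone as a bromide anion. C1 keeps its two methyl groups. So a neutral pair becomes a cation and an anion.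

Now the forecaster's reasoning. The forecaster reasoned that N7 would attack C1 from the side opposite Br5. It thought that the lone pair of N7 should make it a reasonably good nucleophile. The forecaster argued that the two methyl groups on C1 would hinder that approach. It expected this penalty to push the barrier above that of a primary halide. The forecaster reasoned that charge separation should be only partly developed at the transition state. It expected N7-C1 to stay longer than a normal single bond. It expected C1-Br5 to be noticeably stretched. The forecaster pictured both bonds as about equally advanced. It concluded that the transition state should sit in the middle of the path.

Now I go to the calculation and take one item at a time. The path has a single stage. I start with the bond that breaks. The calculation has C1-Br5 at 2.03 Å at the reactant end of the path. Then I move along the path. The optimised structure has C1-Br5 at 2.63 Å at the transition state. The forecast of 2.50 Å for C1-Br5 was 0.13 Å too short, which counts as a hit. Now the bond that forms. Here I find N7-C1 at 2.38 Å. The forecast of 2.10 Å for N7-C1 was 0.28 Å too short. The path ends with N7-C1 at 1.48 Å at the product end of the path.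

Lengths leave one question open: where on the path does the saddle point sit? Charges are IAO charges and bond orders are Wiberg bond orders in the IAO basis. With those in hand I look at the bonding. The computed structure carries a bond order of 0.21 for N7-C1 at the transition state and a bond order of 0.39 for C1-Br5. These numbers need a scale. N7-C1 has covered 22% of the way to its product bond order, and C1-Br5 has covered 57% of the way to its product bond order. Now both bonds at once. The two forming and breaking bonds have made 39% of their change in bond order on average. The blind forecast that the transition state would be central does not hold: the saddle point is early. At the transition state, C1-Br5 is further along than N7-C1. So the two bonds are less evenly advanced than the forecaster pictured.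

Then the charge between the partners. Partner A has given up 0.16 e of charge at the transition state, and partner B has taken up 0.16 e of charge at the transition state.

The energy comes now, and I commit to a convention for it. Unless something else is named, barriers are counted from the complex of the two partners and given in free energy (low modes after Grimme, 1 M), in a conductor-like polarizable continuum model of acetonitrile, at B3LYP-D3(BJ)/ma-def2-SVP (with p functions on hydrogen); the geometries were optimised in that medium too. Where do the two ends of the path stand? For them I get a reaction energy that comes to -25.1 kcal/mol in free energy (low modes after Grimme, 1 M) between the minima at the two ends of the path at B3LYP-D3(BJ)/ma-def2-SVP (with p functions on hydrogen) in a conductor-like polarizable continuum model of acetonitrile. Next comes the cost of distorting each partner. The electronic distortion energy of partner B at B3LYP-D3(BJ)/ma-def2-SVP (with p functions on hydrogen) in a conductor-like polarizable continuum model of acetonitrile, 18.5 kcal/mol, is larger than that of partner A, 0.1 kcal/mol. One number remains. The calculation gives the step a 16.1 kcal/mol barrier in free energy (low modes after Grimme, 1 M) above the complex of the two partners at B3LYP-D3(BJ)/ma-def2-SVP (with p functions on hydrogen) in a conductor-like polarizable continuum model of acetonitrile. The blind forecast of 25.0 kcal/mol for the barrier in free energy (low modes after Grimme, 1 M) above the complex of the two partners at B3LYP-D3(BJ)/ma-def2-SVP (with p functions on hydrogen) in a conductor-like polarizable continuum model of acetonitrile was 8.9 kcal/mol too high.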